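`C[N@@+:2]12C(O)=[N:8][C@@H:7]1[CH-:3]2`

I start with the bonds. N2-C7 breaks. That is the one bond that goes as drawn, and no bond forms. The whole step is `C[N@@+:2]12C(O)=[N:8][C@@H:7]1[CH-:3]2>>C[n:2]1c(O)[n:8][cH:7][cH:3]1`.

I read the reactant `C[N@@+:2]12C(O)=[N:8][C@@H:7]1[CH-:3]2`. N2 carries the methyl group and a positive formal charge. C3 carries a negative formal charge. N2, C3 and C7 make a three-membered ring. N2, C7 and N8 also belong to a four-membered ring, closed by the carbon that bears the hydroxyl group. The two rings share N2-C7.

Once that shared bond is gone, one five-membered ring is left. That is the product `C[n:2]1c(O)[n:8][cH:7][cH:3]1`, drawn with no formal charges.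

At the saddle point three of the four labelled atoms form a ring, and one bond that changes in its computed order, C7-N8, lies outside it, though it stays single in the product's Kekulé form.

The saddle point and the minima on both sides were optimised at B3LYP-D3(BJ)/def2-SVP. Every other level is a single point on those geometries. How high is the barrier there? By how much does it differ when I go to another level?

I fix the convention before any number: energies are given in electronic energy at B3LYP-D3(BJ)/def2-SVP in the gas phase, unless something else is named, and a barrier is counted from the minimum at the reactant end of the path.

I begin with the dispersion term. Here, at B3LYP-D3(BJ)/def2-SVP, in electronic energy, the D3(BJ) dispersion term moves the barrier, counted from the minimum at the reactant end of the path, by 0.2 kcal/mol, which counts as about the same.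

Next I take the two levels with the other basis set, one by one. For the one, set against B3LYP-D3(BJ)/def2-SVP, M06-2X/def2-TZVP//B3LYP-D3(BJ)/def2-SVP raises the barrier, counted from the minimum at the reactant end of the path, by 3.6 kcal/mol, both in electronic energy in the gas phase.

For the other, set against B3LYP-D3(BJ)/def2-SVP, ωB97M-V/def2-TZVP//B3LYP-D3(BJ)/def2-SVP raises the barrier, counted from the minimum at the reactant end of the path, by 1.7 kcal/mol, both in electronic energy in the gas phase.

Now the barriers themselves, side by side: with the saddle point and the minima on both sides kept as optimised at B3LYP-D3(BJ)/def2-SVP, the barrier in electronic energy above the minimum at the reactant end of the path in the gas phase comes to 11.6 kcal/mol at B3LYP-D3(BJ)/def2-SVP, 11.4 kcal/mol at B3LYP/def2-SVP, 15.2 kcal/mol at M06-2X/def2-TZVP and 13.3 kcal/mol at ωB97M-V/def2-TZVP.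

What remains is the energy between the two ends of the path. At the geometry's own level I find a reaction energy in electronic energy between the minima at the two ends of the path at B3LYP-D3(BJ)/def2-SVP in the gas phase that comes to -117.5 kcal/mol.

With the dispersion term left out, the calculation gives a reaction energy in electronic energy between the minima at the two ends of the path at B3LYP/def2-SVP//B3LYP-D3(BJ)/def2-SVP in the gas phase that comes to -117.7 kcal/mol.

The next single points yield a reaction energy in electronic energy between the minima at the two ends of the path at M06-2X/def2-TZVP//B3LYP-D3(BJ)/def2-SVP in the gas phase that comes to -112.3 kcal/mol.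

The remaining level has a reaction energy in electronic energy between the minima at the two ends of the path at ωB97M-V/def2-TZVP//B3LYP-D3(BJ)/def2-SVP in the gas phase that comes to -110.9 kcal/mol.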